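At the reactant end of the path stand two molecules. One is `COC(=O)c1cccc([C:9]#[N+:6][S-:7])c1`, a benzene ring with two groups in a meta relation to each other: a methyl ester group and a three-atom chain of carbon, nitrogen and sulfur. In that chain C9 is bonded to the ring and joined to N6 by a triple bond, N6 carries a formal positive charge, and S7, bonded to N6, carries a formal negative charge. The other is `[CH2:4]=[CH:8]C`, with three carbon atoms in all and a double bond between C8 and C4. C8 bears a methyl group, and C4 is a methylene end.

With labels on the reacting atoms, the step is drawn as `COC(=O)c1cccc([C:9]#[N+:6][S-:7])c1.C[CH:8]=[CH2:4]>>COC(=O)c1cccc([C:9]2=[N:6][S:7][CH2:4][C@@H:8]2C)c1`.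

The step drawn here, read from left to right, is a 1,3-dipolar cycloaddition of a nitrile sulfide to an alkene.

The drawing fixes what has to change. Two bonds form, C9-C8 and S7-C4, and each end of the alkene gains a partner at one end of the three-atom chain. C8-C4 drops to a single bond. C9-N6 is drawn triple on the left and double on the right. N6 and S7 carry no formal charge on the right. The right side holds a new ring of five atoms. Going round it from C9, one meets N6, S7, C4 and C8, and C8 is bonded back to C9. The benzene ring stays on C9, the methyl group stays on C8, which is a stereocentre in the drawing, and the ester group is untouched.

The drawing leaves the energies and distances along the way open. Two conventions serve from here on. Barriers are counted from the complex of the two partners; unless something else is named they are given in electronic energy, in the gas phase, at B3LYP-D3(BJ)/def2-SVP. By bond order is meant the Wiberg bond order in the IAO basis, by charge the IAO charge.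

What separates C9 from C8, and S7 from C4, near the start?

2% into the stretch of the path in which the bonds change, the electronic energy at B3LYP-D3(BJ)/def2-SVP in the gas phase stands at 8.0 kcal/mol above the complex of the two partners; C9-C8 is 2.71 Å long (bond order 0.05), S7-C4 is 3.02 Å long (0.06).

Where does the transition state lie?

The transition state lies at 37% of the stretch of the path in which the bonds change, and judged by how far the bond changes have come, the transition state is early.

How long are C9-C8 and S7-C4 at that point?

37% into the stretch of the path in which the bonds change, the electronic energy at B3LYP-D3(BJ)/def2-SVP in the gas phase stands at 13.5 kcal/mol above the complex of the two partners; C9-C8 is 2.28 Å long (bond order 0.28), S7-C4 is 2.72 Å long (0.26).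

How high is the barrier?

The calculation gives a barrier of 13.5 kcal/mol in electronic energy above the complex of the two partners at B3LYP-D3(BJ)/def2-SVP in the gas phase. Beside it stands a barrier of 15.9 kcal/mol in electronic energy above the complex of the two partners at ωB97M-V/def2-TZVP//B3LYP-D3(BJ)/def2-SVP in the gas phase.

The path has a single stage. What do C9-C8 and S7-C4 show at the close of the stretch?

99% into the stretch of the path in which the bonds change, the electronic energy at B3LYP-D3(BJ)/def2-SVP in the gas phase stands at 26.2 kcal/mol below the complex of the two partners; C9-C8 is 1.58 Å long (bond order 0.94), S7-C4 is 2.11 Å long (0.89).

At 99% of that stretch the path is not yet at its end: the energy there lies 10.9 kcal/mol above the minimum at the product end of the path. The step has a reaction energy in electronic energy between the minima at the two ends of the path at B3LYP-D3(BJ)/def2-SVP in the gas phase that comes to -37.1 kcal/mol. On the same geometries the more reliable ωB97M-V/def2-TZVP gives this step a reaction energy of -47.0 kcal/mol.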